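The first thought comes at the sight of the drawn reaction, `C/[C:2](=[C:3](\N)[CH:9]=O)[CH2:7]O>>O=[CH:9][CH2:7]O.C[C:2]#[C:3]N`. The forecaster thought of a concerted fragmentation of one alkene into an alkyne and a carbonyl compound. The structures show what has to happen. C2 bears a methyl group and the hydroxymethyl carbon C7, C3 bears an amino group and the formyl carbon C9, and a double bond joins C2 to C3. In the products the methyl group stays on C2 and the amino group stays on C3; the aldehyde `O=[CH:9][CH2:7]O` holds both oxygen-bearing carbons, and the other fragment is the alkyne `C[C:2]#[C:3]N`. The formyl oxygen stays on C9 and the hydroxyl oxygen stays on C7, so only carbon-carbon bonds are touched. C9 moves off C3 and onto C7, while C7 moves off C2. C7-C2 and C3-C9 break, C7-C9 forms, and C3-C2 becomes the triple bond of the alkyne. The reacting atoms C2, C3, C9 and C7 form a ring of four atoms at the transition state.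

The forecaster pictured this as the reverse of inserting an alkyne into a carbon-carbon sigma bond. It reasoned that such a process was thermally forbidden in the orbital-symmetry sense. The forecaster judged the step strongly uphill because two carbon-carbon sigma bonds would be traded for one sigma bond and one extra pi bond. The forecaster thought the amino and formyl groups would ease the forbidden character only somewhat. The forecaster concluded that so uphill a step should have a transition state that resembled the products. It expected a late transition state, with C7-C2 largely broken and C7-C9 substantially formed. The forecaster guessed one figure for the barrier and one for each of these two distances.

The energies of the step come next. Unless something else is named, an energy here is an electronic energy at ωB97M-V/def2-TZVP on geometries from B3LYP-D3(BJ)/def2-SVP in the gas phase, and a barrier is counted from the minimum at the reactant end of the path. The overall change in the calculation amounts to a 34.2 kcal/mol reaction energy in electronic energy between the minima at the two ends of the path at ωB97M-V/def2-TZVP//B3LYP-D3(BJ)/def2-SVP in the gas phase. The climb to the transition state comes out as a barrier in electronic energy above the minimum at the reactant end of the path at ωB97M-V/def2-TZVP//B3LYP-D3(BJ)/def2-SVP in the gas phase that comes to 94.3 kcal/mol. The blind forecast of 66.0 kcal/mol for the barrier in electronic energy above the minimum at the reactant end of the path at ωB97M-V/def2-TZVP//B3LYP-D3(BJ)/def2-SVP in the gas phase was 28.3 kcal/mol too low.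

The geometry of the saddle point is the next matter. The path runs in one stage. The breaking bond between C7 and C2 enters the comparison with a C7-C2 distance of 1.52 Å at the reactant end of the path and a C7-C2 distance of 2.34 Å at the transition state. The forecast of 2.20 Å for C7-C2 was 0.14 Å too short, which counts as a hit. The new bond between C7 and C9 appears with a C7-C9 distance of 1.51 Å at the product end of the path and a C7-C9 distance of 1.87 Å at the transition state. The forecast of 2.00 Å for C7-C9 was 0.13 Å too long, which counts as a hit. The other breaking bond, C3-C9, has a C3-C9 distance of 1.48 Å at the reactant end of the path and a C3-C9 distance of 1.54 Å at the transition state. Set side by side, C7-C2 at the transition state, 2.34 Å, is longer than C3-C9, 1.54 Å.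

The look of the transition state is the next question, and it needs measures of bonding besides distance. Bond orders are Wiberg bond orders in the IAO basis and charges are IAO charges, at B3LYP-D3(BJ)/def2-SVP. The optimised saddle point carries a C7-C9 bond order of 0.58 at the transition state, a C7-C2 bond order of 0.23 and a C3-C9 bond order of 0.82. The bond that becomes the triple bond, C3-C2, has a C3-C2 bond order of 1.77. The formyl carbon C9 carries 0.24 e on C9 at the reactant end of the path and 0.17 e on C9 at the transition state. Its old partner C3 carries 0.03 e on C3 at the reactant end of the path and 0.10 e on C3 at the transition state. For the new bond, C7-C9 has made 59% of its change in bond order. Among the breaking bonds, C7-C2 has made 77% of its change in bond order, and C3-C9 has made 22% of its change in bond order. Over the whole reacting set, the three forming and breaking bonds have made 53% of their change in bond order on average. At the transition state, C3-C9 is less advanced than C7-C2, and along the path C7-C2 changes before C3-C9. That leaves the overall position of the saddle point: the blind forecast that the transition state would be late does not hold: this is a central transition state.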